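The forecaster pictured the step as one multicentre rearrangement in which the four bond changes would happen in a single event. The reactant is `CN(N)CNC(=O)O`, written with labels as `O[C:6](NC[N:8]([NH2:3])[CH3:7])=[O:2]`, and the product is `C=NCNC(N)(O)O`, written with labels as `O[C:6](NC[N:8]=[CH2:7])([OH:2])[NH2:3]`. Read off the drawn structures, N8 carries the amino nitrogen N3 and the methyl carbon C7, and a methylene group and a nitrogen join N8 to the carbamic acid carbon C6. Between reactant and product N8-N3 breaks and C6-N3 forms. C7-H7 breaks and O2-H7 forms. C6-O2 drops to a single bond, and C7-N8 rises to a double bond. The reacting atoms form a ring of six atoms at the transition state.

The forecaster mistakenly reasoned that the lone pair on N8 would expel N3 with the electrons of the nitrogen-nitrogen bond; in such an elimination the push comes from the C7-H7 electrons, and N8 keeps its lone pair. It reasoned that C7 would give up H7 as a proton to the carbonyl oxygen, and that the released nitrogen would attack the carbonyl carbon. In the forecaster's view the nitrogen-nitrogen bond was weak, and that should help. The forecaster thought that the hydroxyl and amino groups on C6 would make this carbon a poor electrophile, so that the new bond to N3 should be costly. The forecaster judged that taking a hydrogen from the methyl group would be expensive, mistakenly calling the group unactivated; its C-H bonds, though hardly acidic, are α to nitrogen. A four-bond process of this kind was expected to demand a barrier above that of ordinary proton or hydride shifts. For the geometry, the forecaster expected the nitrogen-nitrogen bond to be stretched but not gone at the transition state. It reasoned that H7 would be shared between C7 and O2, with the new bond to oxygen still elongated. The forecaster thought the bond changes would be balanced, so that the transition state should be central.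

The geometry comes next. The calculation gives for the saddle point 1.51 Å for C6-N3 and 1.41 Å for O2-H7 and 1.25 Å for C7-H7 and 1.96 Å for N8-N3 at the transition state. On what the further numbers mean: charges are IAO charges and bond orders are Wiberg bond orders in the IAO basis, at B3LYP-D3(BJ)/def2-SVP on the data set's geometries. On the nitrogen that changes its partner: C6-N3 has made 84% of its change in bond order at the transition state, and N8-N3 has made 51% of its change in bond order. On the hydrogen that changes its partner: C7-H7 has made 39% of its change in bond order, and O2-H7 has made 35% of its change in bond order. Over the whole set, on average the four forming and breaking bonds stand at 52% of their change in bond order. For the two bonds that only change their order, the calculation gives a bond order of 1.16 for C6-O2 and a bond order of 1.28 for C7-N8.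

The height of the saddle point is the remaining question, and for it a convention is needed: what follows is electronic energy at B3LYP-D3/TZVP in the gas phase wherever nothing else is named, with each barrier counted from the reactant as the data set optimised it on its own. The RGD1 data set gives the energies, at B3LYP-D3/TZVP; ours, on the set's geometries, are the bond orders and charges, at B3LYP-D3(BJ)/def2-SVP; the set assigned the saddle point to this reaction with a trained classifier, and it reports no path followed from it at a DFT level. The calculation gives an 81.8 kcal/mol barrier in electronic energy at B3LYP-D3/TZVP in the gas phase (above the reactant as the data set optimised it on its own). Between the two sides it gives a reaction energy in electronic energy at B3LYP-D3/TZVP in the gas phase (between the molecules of the two sides, each as the data set optimised it on its own) that comes to 12.0 kcal/mol. For the back reaction it gives a reverse barrier of 69.8 kcal/mol in electronic energy at B3LYP-D3/TZVP in the gas phase (above the product as the data set optimised it on its own).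

The verdicts can now be set beside these values. On the barrier: the blind forecast of 58.0 kcal/mol for the barrier in electronic energy at B3LYP-D3/TZVP in the gas phase (above the reactant as the data set optimised it on its own) lies 23.8 kcal/mol under the calculated value. On the breaking nitrogen-nitrogen bond: the blind forecast of 1.95 Å for N8-N3 at the transition state is 0.01 Å shorter than the calculated value and counts as a hit. On the forming bond to oxygen: the forecast of 1.30 Å for O2-H7 is 0.11 Å shorter than the calculated value and counts as a hit. On the position of the saddle point: the blind forecast that the transition state would be central holds: the saddle point is central.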